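`c1ccc(O[C:3](/[CH:2]=[CH:8]\[CH:6]=[CH2:9])=[CH2:4])cc1>>c1ccc(O[C:3]2=[CH:2][CH:8]=[CH:6][CH2:9][CH2:4]2)cc1`

`c1coc([C:3](/[CH:2]=[CH:8]\[CH:6]=[CH2:9])=[CH2:4])c1>>c1coc([C:3]2=[CH:2][CH:8]=[CH:6][CH2:9][CH2:4]2)c1`

Read from left to right, both reactions drawn here are of one class: each is a 6 pi electrocyclic ring closure.

In the phenoxy member and the 2-furyl member alike, the reacting part is an open chain of six carbons, running C4, C3, C2, C8, C6, C9. Three double bonds alternate along it, at C3-C4, C8-C2 and C9-C6, and the middle one is drawn cis. The two chain ends, C4 and C9, are terminal methylene carbons. C9-C4 forms, and this new bond closes the ring. No bond breaks as drawn. C3-C4, C8-C2 and C9-C6 each drop to a single bond. C2-C3 and C6-C8 each rise to a double bond. The one group that is changed sits on C3, an atom that takes no new bond of its own but stands next to C4, which does. In the phenoxy member that group is an oxygen joined to C3 on one side and to a benzene ring on the other. In the 2-furyl member C3 carries a furan ring directly, through the ring carbon beside the ring oxygen. Each product is a cyclohexadiene: one six-membered carbon ring with two double bonds. The group stays on C3 in both products, and C3 is now a ring carbon.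

All barriers here are electronic energies from one level, B3LYP-D3(BJ)/def2-SVP; a barrier means, for both members, the height above the reactant at its lowest located minimum; each structure is the one optimised in the gas phase, and the solvent model is laid on it by a single point; gaps of 1.0 kcal/mol or less are left uncalled. In the gas phase the calculation gives 26.9 kcal/mol for the phenoxy member and 23.8 kcal/mol for the 2-furyl member; between the two lies a gap of 3.1 kcal/mol, the 2-furyl member being the lower. For the phenoxy member the barrier in a conductor-like polarizable continuum model of toluene is 26.8 kcal/mol, for the 2-furyl member it is 23.6 kcal/mol: the 2-furyl member has the lower one, by 3.2 kcal/mol. With the change of medium the phenoxy member's barrier moves by -0.1 kcal/mol and the 2-furyl member's by -0.2 kcal/mol; the gap between the two, counted as the 2-furyl member's barrier less the phenoxy member's, changes from -3.1 kcal/mol to -3.2 kcal/mol, by 0.1 kcal/mol. Taking the counted pairs of the class together, 108 pairs of 88 reactions, a single barrier moves by a median of 0.1 kcal/mol, the gap of a pair by a median of 0.1 kcal/mol, signs left aside; eight of ten gaps keep within 0.3 kcal/mol; among the 74 pairs with a called gap in the gas phase the order is the same in the conductor-like model of toluene for 70, the other way round for none and too close to call for 4; the count holds this pair too. When a further pair of the class is taken up, the gap in the conductor-like model of toluene is usually found within 0.3 kcal/mol of the gap in the gas phase; the barriers themselves move no further in this class: 0.1 kcal/mol in the median against 0.1 kcal/mol; how true the continuum model is lies outside these numbers. This pair's own move of the gap, 0.1 kcal/mol, lies within the 0.3 kcal/mol of eight in ten; the pair's order holds: the 2-furyl member has the lower barrier in the gas phase and in the conductor-like model of toluene.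

How often such an estimate holds was counted on some computed cases of the class; for further cases it may hold less often.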